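`CC(=O)[N-:2]/[N+:7](C)=[N:3]/C.c1coc([C:1]#[CH:5])c1>>CC(=O)[N:2]1[N:7](C)[N:3](C)[C:1](c2ccco2)=[CH:5]1`

`C/[N:3]=[N+:7](\C)[N-:2]C(=O)C(F)(F)F.c1coc([C:1]#[CH:5])c1>>C[N:3]1[N:7](C)[N:2](C(=O)C(F)(F)F)[CH:5]=[C:1]1c1ccco1`

The two reactions drawn here belong to one class: read from left to right, each is a 1,3-dipolar cycloaddition of an azimine to an alkyne.

The single change between the two structures lies on N2: the acetyl member carries an acetyl group there, and the trifluoroacetyl member carries a trifluoroacetyl group, with three fluorine atoms in place of the three hydrogens of the acetyl group's methyl. Everything else is common to both. Each azimine is an open chain of three nitrogens, N3, N7 and N2, with N7 in the centre. N3 bears a methyl group and is double-bonded to N7; N7 bears a second methyl group and a positive formal charge; N2 bears the negative formal charge and is bonded to the carbonyl carbon of its acyl group. The partner in both reactions is the same terminal alkyne, an ethynylfuran: C1 carries the furan ring at one end of the triple bond, and C5 carries a hydrogen at the other. Two bonds form, N3-C1 and N2-C5. N3-N7 drops to a single bond, and C1-C5 drops to a double bond. The changed group sits directly on N2, an atom that takes on a new bond. Each product is a ring of five atoms, N2, N7, N3, C1 and C5, without formal charges, with methyl groups on N7 and N3, the furan ring on C1, a hydrogen on C5 and the acyl group on N2.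

A gap is called only where it is larger than 1.0 kcal/mol; a barrier means, for both members, the height above the separated molecules; each structure is the one optimised at B3LYP-D3(BJ)/def2-SVP, whatever the level of its energy; all barriers here are electronic energies in the gas phase.

The acetyl member comes to a barrier of 13.7 kcal/mol at M06-2X/def2-TZVP, the trifluoroacetyl member to one of 13.4 kcal/mol; with 0.3 kcal/mol between the two, the barriers are too close to call.

The barriers at ωB97M-V/def2-TZVP are 13.0 kcal/mol for the acetyl member and 11.5 kcal/mol for the trifluoroacetyl member, a gap of 1.5 kcal/mol with the trifluoroacetyl member as the lower.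

With the change of level the acetyl member's barrier moves by -0.7 kcal/mol and the trifluoroacetyl member's by -1.9 kcal/mol; with its sign, as the trifluoroacetyl member's barrier less the acetyl member's, the gap reads -0.3 kcal/mol and then -1.5 kcal/mol: a move of 1.2 kcal/mol.

Over 570 counted pairs, made of 377 reactions of this class, a single barrier moves by a median of 1.0 kcal/mol, the gap of a pair by a median of 0.4 kcal/mol, signs left aside; eight of ten gaps keep within 0.8 kcal/mol; of the 402 pairs whose gap is called at M06-2X/def2-TZVP, the order is kept at ωB97M-V/def2-TZVP by 358, turned round by none and too close to call for 44; this pair is among those counted.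

Where a further pair of the class comes in, what the gap is at M06-2X/def2-TZVP serves as the estimate at ωB97M-V/def2-TZVP, and 0.8 kcal/mol is what eight of ten keep within; a barrier by itself moves by 1.0 kcal/mol in the median, at least twice as far as a gap (0.4 kcal/mol); how true either level is lies outside these numbers.

Worked on this pair: a move of 1.2 kcal/mol, beyond the 0.8 kcal/mol that eight of ten keep; too close to call at M06-2X/def2-TZVP, the pair's order is called at ωB97M-V/def2-TZVP: the trifluoroacetyl member has the lower barrier.

How often such an estimate holds was counted on some computed cases of the class; for further cases it may hold less often.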